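`Cl[C:9]([CH:4]=[C:5]=[O:1])=[O:6].C1COC([CH:7]=[O:10])O1>>Cl[C:9]1=[CH:4][C:5](=[O:1])[O:10][C@@H:7](C2OCCO2)[O:6]1`

`Cl[C:9]([CH:4]=[C:5]=[O:1])=[O:6].N#Cc1cccc([CH:7]=[O:10])c1>>N#Cc1cccc([C@H:7]2[O:6][C:9](Cl)=[CH:4][C:5](=[O:1])[O:10]2)c1`

The pair shown is made of two reactions of a single class: from left to right as drawn, a [4+2] cycloaddition of an alpha-oxoketene with a carbonyl compound to a 1,3-dioxin-4-one each time.

One swap between the two structures, and that is all of it: the group on C7 is a 1,3-dioxolan-2-yl ring in the 1,3-dioxolan-2-yl member and a 3-cyanophenyl ring in the 3-cyanophenyl member.

Left-hand side, for both members: two separate molecules. The ketene partner is the same in each: C5 holds O1 and is double-bonded to C4, and C4 is joined to the acid chloride carbon C9, which holds chlorine and its carbonyl oxygen O6. The second molecule is the member's aldehyde, with C7 as the carbonyl carbon and O10 as the carbonyl oxygen.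

Right-hand side, for both members: one molecule built on a six-membered ring. The ring runs C7, O6, C9, C4, C5, O10.

Bonds, once for both members: O6-C7 and C5-O10 form, and they close the ring. O6-C9, C4-C5 and C7-O10 each drop to a single bond, and C9-C4 rises to a double bond. No pair of atoms bonded on the left-hand side is unbonded on the right-hand side.

The changed group sits directly on C7, an atom whose bonds change. C7 is the aldehyde carbon on the left-hand side and the ring carbon between O6 and O10 on the right-hand side. In the 1,3-dioxolan-2-yl member, C7 is attached to the carbon between the two dioxolane oxygens. In the 3-cyanophenyl member, C7 is attached to a benzene ring carbon, and the cyano group is further off, meta to C7.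

The reaction energies compared come from the single level B3LYP-D3(BJ)/def2-SVP, for the gas phase; structures are not part of the comparison: reactants and products are those of B3LYP-D3(BJ)/def2-SVP, and so are the harmonic frequencies; which member has the lower, that is the more negative, reaction energy is said only for differences above 1.0 kcal/mol; one definition serves both members: right-hand side less left-hand side, taken between the separate, relaxed molecules of the two sides; free energy is meant at 298.15 K, with each molecule as an ideal gas at 1 atm; where two molecules become one, the free motion of two is traded for vibration in one, and the entropy so lost puts the reaction energy in free energy above the electronic one.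

The 1,3-dioxolan-2-yl member's reaction energy in electronic energy amounts to -25.3 kcal/mol, the 3-cyanophenyl member's to -16.5 kcal/mol; the two differ by 8.8 kcal/mol, with the 1,3-dioxolan-2-yl member the lower.

The reaction energies in free energy are -6.1 kcal/mol (the 1,3-dioxolan-2-yl member) and 2.1 kcal/mol (the 3-cyanophenyl member), so that the 1,3-dioxolan-2-yl member lies 8.2 kcal/mol lower.

Run the 3-cyanophenyl member's reaction forwards and the 1,3-dioxolan-2-yl member's backwards, on paper: the energy of that exchange is the 3-cyanophenyl member's reaction energy less the 1,3-dioxolan-2-yl member's.

As the kind of energy changes, the 1,3-dioxolan-2-yl member's reaction energy shifts by +19.2 kcal/mol, the 3-cyanophenyl member's by +18.6 kcal/mol; the difference reads +8.8 kcal/mol in electronic energy and +8.2 kcal/mol in free energy and so changes by 0.6 kcal/mol.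

For 824 pairs from 468 reactions of the class, this change of the kind of energy shifts a reaction energy by 19.7 kcal/mol and the difference within a pair by 0.4 kcal/mol, median sizes; in eight pairs out of ten the difference changes by at most 0.8 kcal/mol; a lower member is named in electronic energy in 551 pairs; in free energy that member stays lower in 498, gives way in 3, and the call is too close in 50; this pair was itself counted.

In the case of one more pair from this class, the difference in free energy can be put equal to the one in electronic energy, a rule that is off by 0.8 kcal/mol or less eight times out of ten; the lower member stays the lower in 498 of 551 pairs that can be ranked; for a single reaction energy the median shift is 19.7 kcal/mol, two times the difference's 0.4 kcal/mol or more; what is measured is the change of the kind of energy, not the error of the harmonic treatment.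

Carried over unchanged, this pair's difference would be off by 0.6 kcal/mol, within the 0.8 kcal/mol allowed; and the 1,3-dioxolan-2-yl member keeps the lower reaction energy from electronic energy to free energy.

How often such an estimate holds was counted on some computed cases of the class; for further cases it may hold less often.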